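What happens to the bonds when this small ring with a trifluoromethoxy group opens, and what can be said about its barrier?

Start with the drawing, `FC(F)(F)O[C@@H:6]1[CH2:8][CH:5]=[N:2]1>>FC(F)(F)O/[CH:6]=[N:2]/[CH:5]=[CH2:8]`: the trifluoromethoxy group stands on C6, joined through its oxygen, and C6 carries one hydrogen beside it. As drawn, from left to right, this step is a four-electron ring opening of a 1-azetine.

Take the reactant atom by atom. The ring as drawn has four atoms, one nitrogen and three carbons. Going round from the nitrogen, N2 is joined to C5 by the double bond of the ring. C5 bears one hydrogen and is joined to C8, a methylene carbon with two hydrogens. C8 is joined to C6, and C6 is bonded to N2 by a single bond. C6 is the one stereocentre of the reactant, with four different neighbours: N2, C8, the oxygen and the hydrogen. The oxygen stays on C6 throughout, and the three fluorines stay on their carbon.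

Now the changes. C8-C6 breaks, and this is the one bond that is lost. No bond forms between new partners: the other three changes fall on bonds already drawn. C8-C5 rises to a double bond, N2-C6 rises to a double bond, and C5-N2 drops to a single bond. No hydrogen changes its carbon. The product is an open chain with no stereocentre: C6 now bears its oxygen and its hydrogen on a carbon-nitrogen double bond, and C8 is a methylene end.

Both barriers are electronic energies in the gas phase, counted from the reactant at its lowest located minimum, on geometries from B3LYP-D3(BJ)/def2-SVP. +3.5 kcal/mol: by so much this step's barrier moves from B3LYP-D3(BJ)/def2-SVP, 25.5 kcal/mol, to ωB97M-V/def2-TZVP, 29.0 kcal/mol. The class's own record, 328 steps computed alike: a median move of +3.7 kcal/mol, eight of ten from +2.7 kcal/mol to +5.3 kcal/mol: this step lies inside that span. A next step of this class computed alike: its barrier at B3LYP-D3(BJ)/def2-SVP plus the class's median, give or take 1.6 kcal/mol, is what to expect at ωB97M-V/def2-TZVP: it held in eight of ten or more of these steps. For this step too the sum came within the allowance: 29.2 kcal/mol, 0.2 kcal/mol from its barrier at ωB97M-V/def2-TZVP.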